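Question: for the step `N#Cc1cccc(C[N+:1]([B-:4](F)(F)[CH2:6][CH:7]=[CH2:2])=[CH2:9])c1>>N#Cc1cccc(C[N:1]([B:4](F)F)[CH2:9][CH2:2][CH:7]=[CH2:6])c1`, which bonds change, where does the transition state lie, and how high is the barrier?

C2-C9 has to form and C6-B4 has to break. The step drawn here, read from left to right, is a transfer of the allyl group from boron to the imine carbon within the adduct of an allylborane with an imine, over a ring of six, giving an aminoborane. The drawn reactant has C9 as a methylene end doubly bonded to N1, with a formal positive charge on N1 and a formal negative charge on B4. B4 also carries two fluorine atoms and the allyl chain through C6, while N1 also carries a benzyl group with a cyano group in the meta position of its ring. Further drawn changes belong to the same step: C7-C6 rises to a double bond, C2-C7 drops to a single bond and N1-C9 drops to a single bond. The drawn product keeps B4 on N1, with both formal charges gone.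

What does the saddle point look like? The reacting atoms C2, C7, C6, B4, N1 and C9 form a ring of six atoms there, in a chair. How long are the two bonds in question? The optimised structure has C2-C9 at 2.10 Å and C6-B4 at 1.80 Å at the transition state. The ends of the path give the reference values, C6-B4 measuring 1.64 Å at the reactant end of the path and C2-C9 measuring 1.54 Å at the product end of the path.

The charges are IAO charges and the bond orders are of Wiberg's kind, in the IAO basis, at B3LYP-D3(BJ)/def2-SVP. How far has each bond come? C2-C9 stands at 41% of its change in bond order at the transition state, and C6-B4 stands at 28% of its change in bond order. Along the allyl chain the saddle point has a bond order of 1.29 for C7-C6 and a bond order of 1.48 for C2-C7. Around N1 it has a bond order of 1.41 for N1-C9 and a bond order of 0.86 for B4-N1.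

Where does that leave the transition state as a whole? The two forming and breaking bonds have made 35% of their change in bond order on average, with a synchronicity of 0.81 at the transition state. The transition state is early, and along the path the bonds change in one stage.

How high is the climb, and where does the step end? What follows is free energy (harmonic, 1 atm) at ωB97M-V/def2-TZVP on geometries from B3LYP-D3(BJ)/def2-SVP in the gas phase, with each barrier counted from the minimum at the reactant end of the path, wherever nothing else is named. The calculation gives a barrier of 8.8 kcal/mol at ωB97M-V/def2-TZVP//B3LYP-D3(BJ)/def2-SVP in the gas phase, in free energy (harmonic, 1 atm), above the minimum at the reactant end of the path. The computed profile ends with a reaction energy of -26.7 kcal/mol at ωB97M-V/def2-TZVP//B3LYP-D3(BJ)/def2-SVP in the gas phase, in free energy (harmonic, 1 atm), between the minima at the two ends of the path.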